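I start with the drawing: `C=CC[N:7]=[N+:1]=[N-:3].C/[CH:4]=[CH:6]\[N+](=O)[O-]>>C=CC[N:7]1[N:1]=[N:3][C@@H:6]([N+](=O)[O-])[C@H:4]1C`. N7 is the azide nitrogen that carries the allyl group. N1 is the middle nitrogen of the chain, with the formal plus charge. N3 is the far end, with the formal minus charge and no substituent. On the other partner, C4 and C6 are joined by a double bond. C4 carries the methyl group. C6 carries the nitro group.

As drawn, from left to right, this step is a 1,3-dipolar cycloaddition of an azide to an alkene.

I read off the changes. Two bonds form, N7-C4 and N3-C6. C4-C6 and N7-N1 each drop to a single bond. The product has a five-membered ring made of N7, N1, N3, C6 and C4, with the allyl group still on N7. The terminal double bond of that allyl group is drawn alike on both sides.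

Now the open questions. How high is the barrier for this step? How much energy separates the two sides of the arrow? And how far do those numbers differ from one level to another for this one saddle point?

I fix the geometries now. The saddle point and the minima on both sides were optimised at B3LYP-D3(BJ)/def2-SVP. Every other level here is a single point on those geometries.

One convention comes before any energy: energies are given in electronic energy at B3LYP-D3(BJ)/def2-SVP in the gas phase, unless something else is named, and a barrier is counted from the separated molecules.

I begin with the level of the optimisation. The calculation finds a barrier above the separated molecules, in electronic energy at B3LYP-D3(BJ)/def2-SVP in the gas phase that comes to 9.5 kcal/mol. Across the arrow, it has a -28.4 kcal/mol reaction energy between the separate, relaxed molecules of the two sides, in electronic energy at B3LYP-D3(BJ)/def2-SVP in the gas phase.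

I stay with the same basis set and take the other functional name next. The same saddle point now carries a barrier above the separated molecules, in electronic energy at B3LYP/def2-SVP//B3LYP-D3(BJ)/def2-SVP in the gas phase that comes to 18.4 kcal/mol. For the two sides of the arrow I write down a -19.8 kcal/mol reaction energy between the separate, relaxed molecules of the two sides, in electronic energy at B3LYP/def2-SVP//B3LYP-D3(BJ)/def2-SVP in the gas phase. What is the shift against the level of the optimisation? From B3LYP-D3(BJ)/def2-SVP to B3LYP/def2-SVP//B3LYP-D3(BJ)/def2-SVP the barrier, counted from the separated molecules, rises by 8.9 kcal/mol; both barriers are in electronic energy in the gas phase.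

One level remains, and it differs in both functional and basis set. I take the same geometries once more. The saddle point here has a barrier above the separated molecules, in electronic energy at ωB97X-D/def2-TZVP//B3LYP-D3(BJ)/def2-SVP in the gas phase that comes to 18.5 kcal/mol. The two sides of the arrow are separated by a -27.8 kcal/mol reaction energy between the separate, relaxed molecules of the two sides, in electronic energy at ωB97X-D/def2-TZVP//B3LYP-D3(BJ)/def2-SVP in the gas phase. I close with the shift for this last single point: from B3LYP-D3(BJ)/def2-SVP to ωB97X-D/def2-TZVP//B3LYP-D3(BJ)/def2-SVP the barrier, counted from the separated molecules, rises by 9.0 kcal/mol; both barriers are in electronic energy in the gas phase.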